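The first partner, `C1C[N+:1]([O-:9])=[CH:5]C1`, is a ring of four carbons and one nitrogen. N1 bears a formal positive charge and carries O9, which bears a formal negative charge. N1 is joined to C5 by a double bond; C5 holds one hydrogen and is linked to a methylene group of the ring. The second partner, `CC(=O)N(C)C[C:8]#[CH:4]`, ends in a triple bond between C8 and C4. C4 holds one hydrogen; C8 carries a methylene group, and that group leads to an amide nitrogen bearing a methyl group and an acetyl group.

Drawn as one equation, the step is `C1C[N+:1]([O-:9])=[CH:5]C1.CC(=O)N(C)C[C:8]#[CH:4]>>CC(=O)N(C)C[C:8]1=[CH:4][O:9][N:1]2CCC[C@@H:5]21`. As drawn, from left to right, this step is a 1,3-dipolar cycloaddition of a nitrone to an alkyne. Two bonds form, C5-C8 and O9-C4. They join the partners at both ends and close a new ring through O9, C4, C8, C5 and N1. C5-N1 drops to a single bond. C8-C4, a triple bond in `[CH:4]#[C:8]CN(C)C(C)=O`, is a double bond in `CC(=O)N(C)C[C:8]1=[CH:4][O:9][N:1]2CCC[C@H:5]12`, and C4 keeps its hydrogen. The original ring stays in place, so the drawn product has two rings that share N1 and C5, and the side chain with the amide stays on C8. The drawing leaves open the energies along the way and the sequence of these changes.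

Bond orders are Wiberg bond orders in the IAO basis and charges are IAO charges. What follows is electronic energy at B3LYP-D3(BJ)/def2-SVP in the gas phase, with each barrier counted from the complex of the two partners, wherever nothing else is named. The atoms to watch along the path are C5 and C8, and O9 and C4. 1% into the stretch of the path in which the bonds change, the electronic energy at B3LYP-D3(BJ)/def2-SVP in the gas phase stands at 7.6 kcal/mol above the complex of the two partners; C5-C8 is 2.69 Å long (bond order 0.05), O9-C4 is 2.46 Å long (0.07).

Where does the transition state lie? The transition state is reached at 41% of the stretch of the path in which the bonds change. How high does it stand? The calculation gives a barrier of 16.9 kcal/mol in electronic energy above the complex of the two partners at B3LYP-D3(BJ)/def2-SVP in the gas phase, beside a barrier of 20.4 kcal/mol in electronic energy above the complex of the two partners at ωB97M-V/def2-TZVP//B3LYP-D3(BJ)/def2-SVP in the gas phase.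

The eye now returns to C5-C8 and O9-C4. 41% into the stretch of the path in which the bonds change, the electronic energy at B3LYP-D3(BJ)/def2-SVP in the gas phase stands at 16.9 kcal/mol above the complex of the two partners; C5-C8 is 2.22 Å long (bond order 0.33), O9-C4 is 2.05 Å long (0.35). The point at 41% of that stretch is not the path's end: its energy stands 57.8 kcal/mol above the minimum at the product end of the path. The step has a reaction energy of -40.9 kcal/mol in electronic energy between the minima at the two ends of the path at B3LYP-D3(BJ)/def2-SVP in the gas phase.

Do the two new bonds change together or one after the other? Along the path C5-C8 and O9-C4 change together. At the transition state, C5-C8 and O9-C4 are about equally far along. Along the same stretch, C5-C8 has made half of its change by 53% of the stretch of the path in which the bonds change, and O9-C4 has made half of its change by 56% of that stretch. How far have the bond changes come at the transition state? Judged by how far the bond changes have come at the transition state, 32% on average (under 40% early, over 60% late), the transition state is early; the per cent of the stretch says where it lies on the way, which is another measure.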